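The case pairs `[O-:6][N+:9]#[C:8]Br` with `CC(=O)O[CH:4]=[C:5](C)C`, and the drawn structures already say what sits at the reacting atoms. In the first partner, C8 carries the bromine and is drawn with a triple bond to N9; N9 bears a formal positive charge and O6 a formal negative one. In the second partner, C4 carries one hydrogen and the oxygen of the acetoxy group, while C5 carries two methyl groups. The labelled reaction is `Br[C:8]#[N+:9][O-:6].CC(=O)O[CH:4]=[C:5](C)C>>CC(=O)O[C@H:4]1[C:8](Br)=[N:9][O:6][C:5]1(C)C`.

The product `CC(=O)O[C@H:4]1[C:8](Br)=[N:9][O:6][C:5]1(C)C` contains a ring of five members, made of C4, C8, N9, O6 and C5. C8-C4 forms and O6-C5 forms. C8-N9 drops to a double bond, and C4-C5 drops to a single bond. The bromine remains on C8, the acetoxy group on C4 and the two methyl groups on C5. At the saddle point the reacting atoms form a ring of five atoms.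

Three questions remain open once the drawing has been read. Where along the path does the transition state lie? How far has each of the two new bonds come at that place? Does the ring close in a single passage, or is there a resting place on the way?

Two conventions are needed for what comes next. In this discussion, by bond order is meant the Wiberg bond order in the IAO basis. For the energies, unless something else is named, an energy here is an electronic energy at B3LYP-D3(BJ)/def2-SVP in the gas phase, and a barrier is counted from the complex of the two partners.

On the shape of the path, the path runs in one stage. The place to look now is close to the top of the energy profile, where the separations between the carbon ends and between the oxygen and its carbon partner are of interest: 24% into the stretch of the path in which the bonds change, the electronic energy at B3LYP-D3(BJ)/def2-SVP in the gas phase stands at 14.5 kcal/mol above the complex of the two partners; C8-C4 is 2.28 Å long (bond order 0.24), O6-C5 is 2.42 Å long (0.16). As for the saddle point itself, the transition state comes at 26% of the stretch of the path in which the bonds change, and judged by how far the bond changes have come, the transition state is early.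

The next thing to look at is the region beyond the top, again at the same two contacts and at the energy that goes with them. In the calculation, 49% into the stretch of the path in which the bonds change, the electronic energy at B3LYP-D3(BJ)/def2-SVP in the gas phase stands at 7.4 kcal/mol above the complex of the two partners; C8-C4 is 1.98 Å long (bond order 0.60), O6-C5 is 2.19 Å long (0.41). For each new bond the midpoint of its own change is also located. C8-C4 reaches half of its change at 42% of the stretch of the path in which the bonds change. O6-C5 reaches half of its change at 52% of that stretch.

What remains is the height of the barrier. The geometry level yields a barrier in electronic energy above the complex of the two partners at B3LYP-D3(BJ)/def2-SVP in the gas phase that comes to 14.5 kcal/mol. A single-point evaluation on the same structures returns a barrier in electronic energy above the complex of the two partners at ωB97M-V/def2-TZVP//B3LYP-D3(BJ)/def2-SVP in the gas phase that comes to 17.5 kcal/mol.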